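Looking at `COC(OC)c1cc[c:2](-[c:4]2[n:8][o:7][c:3](=O)[o:5]2)cc1>>COC(OC)c1cc[c:2]([N:8]=[C:4]=[O:5])cc1.O=[C:3]=[O:7]`, which bonds have to change, and how high is the barrier for this step?

Start with the bonds, reading them off the labels. C2-N8 forms, while C2-C4, N8-O7 and C3-O5 break. That makes one new bond and three broken ones. C4-O5 and O7-C3 each rise to a double bond.

Now see where those atoms stand in the reactant. C4, N8, O7, C3 and O5 make up a five-membered ring. C4 holds a double bond to N8 and a single bond to O5, and it carries the aryl ring through C2. N8 is joined to O7, O7 to C3, and C3 to O5, and C3 also bears a carbonyl oxygen outside the ring. Across the aryl ring from C2 stands a dimethoxymethyl group, with two methoxy groups on one carbon. That group appears unchanged on both sides of the arrow.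

Next, follow the atoms through the arrow. The ring is gone on the right, and its atoms are shared between two molecules. C3 leaves with O7 and the carbonyl oxygen as carbon dioxide. N8, C4 and O5 stay in one chain, the isocyanate group. The link between N8 and C4 is drawn double on both sides of the arrow. O5 and O7 each hold two single bonds in the ring, and on the right each is a terminal oxygen. C2 was held by C4 on the left and is held by N8 on the right, so the aryl ring has changed its partner from a carbon to the neighbouring nitrogen. All of this is written as a single step, with one saddle point between the reactant and the two products. The height of that saddle point answers your second question.

Energies are electronic, at B3LYP-D3(BJ)/def2-SVP; the barrier is counted from the minimum at the reactant end of the path; each number in a solvent rests on single points at the gas-phase geometries and is set against the gas phase; 0.5 kcal/mol or less counts as about the same. The calculation finds a barrier of 42.1 kcal/mol in the gas phase. Acetonitrile lowers the barrier by 0.8 kcal/mol in the conductor-like model and lowers it by 1.0 kcal/mol in SMD. Toluene lowers the barrier by 0.4 kcal/mol in the conductor-like model and lowers it by 0.4 kcal/mol in SMD: both count as about the same as in the gas phase. Between the two solvents in the conductor-like model the barrier differs by 0.4 kcal/mol, which counts as about the same. By charge is meant the IAO charge. The labelled atoms are C2 of the aryl ring and the ring atoms C4, N8, O7, C3 and O5 as drawn, and at them C2-N8 forms, C2-C4, N8-O7 and C3-O5 break, and C4-O5 and O7-C3 each rise to a double bond. Signs aside, the labelled atoms bear 0.35 e more charge at the transition state than at the reactant end of the path. Of every 100 steps computed alike whose labelled atoms bear over 0.10 e more charge, signs aside, at the transition state, acetonitrile in the conductor-like model lowers the barrier in 62, leaves it about the same in 21 and raises it in 17: this step is one of the 62 with the lower barrier; in SMD acetonitrile lowers this step's barrier.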